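`COC(=O)c1cc[c:6]([O:9][C:7](SC)=[S:2])cc1`

The bonds to be made and broken are C6-S2 and C6-O9, in the reaction `COC(=O)c1cc[c:6]([O:9][C:7](SC)=[S:2])cc1>>COC(=O)c1cc[c:6]([S:2][C:7](SC)=[O:9])cc1`. The step drawn here, read from left to right, is a 1,3 shift of an aryl group from oxygen to sulfur in O-aryl thiono compounds. The molecule on the left is a benzene ring with two substituents opposite each other. One is a methyl ester group, attached through its carbonyl carbon. The other is O9, a single-bonded oxygen on ring carbon C6, and both ring positions next to C6 carry hydrogen. O9 links C6 to C7, which has three neighbours: O9 by a single bond, S2 by a double bond, and the sulfur of a methylthio group by a single bond. S2 is terminal on this side, with C7 as its sole partner. Every atom in both molecules is drawn with zero formal charge, and the two molecules are isomers. In the molecule on the right, S2 is the atom on C6, linking C6 to C7 through two single bonds. O9 is now terminal, a carbonyl oxygen attached to C7 alone. C7 on this side bears two sulfur atoms, S2 and the methylthio sulfur, beside O9. The C6-S2 bond forms, a new bond between the ring and sulfur. The C6-O9 bond breaks, which leaves O9 with no link to the ring. O9-C7 rises to a double bond, and C7-S2 drops to a single bond. Both levels are run on one set of geometries, from B3LYP-D3(BJ)/def2-SVP; reaction energies are differences between the reactant and the product, each at its lowest located minimum; the comparison is of electronic energies in the gas phase. This step's reaction energy is -13.1 kcal/mol at B3LYP-D3(BJ)/def2-SVP and -14.4 kcal/mol at ωB97M-V/def2-TZVP; that is a shift of -1.3 kcal/mol. For this class (253 counted steps), the median shift is -1.4 kcal/mol, with eight of ten between -1.9 kcal/mol and -1.0 kcal/mol; among those counted, this step lies inside that span. As to a further step of the class, the class's rule gives that step's reaction energy at ωB97M-V/def2-TZVP as the one at B3LYP-D3(BJ)/def2-SVP less 1.4 kcal/mol, give or take 0.5 kcal/mol, as far as that span reaches from the median; what the margin covers is the shift's spread among the counted steps, not the error of either level. For this step the rule yields -13.1 kcal/mol less 1.4 kcal/mol, that is -14.5 kcal/mol; the calculation at ωB97M-V/def2-TZVP has -14.4 kcal/mol, 0.1 kcal/mol away, inside the margin; the rule aside, 1.3 kcal/mol separates the value at B3LYP-D3(BJ)/def2-SVP from the value at ωB97M-V/def2-TZVP.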